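The reactant `COC[C@@H](O)[CH2:9][OH:1]` is a primary alcohol. C9 carries the hydrogen H9, a second hydrogen, the hydroxyl oxygen O1 and a neighbouring carbon. O1 carries H1. The neighbouring carbon is a stereocentre that bears a second hydroxyl group and a methylene group leading on to a methoxy group. The products are the aldehyde `COC[C@@H](O)[CH:9]=[O:1]` and molecular hydrogen, `[H][H]`. Read off the drawings, C9-H9 breaks and O1-H1 breaks, H9-H1 forms, and C9-O1 rises to a double bond. The reacting atoms C9, O1, H1 and H9 make up a ring of four atoms at the transition state, and the two departing hydrogens sit on adjacent atoms.

What would one expect from these structures alone? The forecaster reasoned that a four-centre loss of hydrogen is tightly constrained, since both old bonds would have to stretch while the two hydrogens come within reach of each other across the carbon-oxygen bond. It reasoned that H1 would leave as a proton-like hydrogen and H9 as a hydride-like one, so that the transition state should carry separated charge. The forecaster expected the barrier to be that of a simple alcohol, trimmed somewhat by the neighbouring hydroxyl group and the chain. On the sequence, the forecaster thought that the bond from carbon to H9 would be the stiffer one (mistakenly, since an alcohol's O-H bond is stiffer than its C-H bonds) and the bond from oxygen to H1 the more acidic one. H1 should therefore move toward H9 at the outset, and the forecaster expected the new bond between the hydrogens to be partly developed by the time the bond from carbon to H9 lengthens. The forecaster pictured a transition state with the two hydrogens already close and the carbonyl group largely made. The whole change was expected to pass through one transition state without a pause on the way.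

Two conventions are needed to walk the path. For the energies, energies are given in electronic energy at B3LYP-D3(BJ)/def2-SVP in the gas phase, unless something else is named, and a barrier is counted from the minimum at the reactant end of the path. For the electronic quantities, the charges are IAO charges and the bond orders are of Wiberg's kind, in the IAO basis.

The walk starts near the reactant end, where the thing to look at is the distance between the two hydrogens set against the two bonds that still tie them to the skeleton: at 5% of the stretch of the path in which the bonds change the electronic energy at B3LYP-D3(BJ)/def2-SVP in the gas phase is 39.8 kcal/mol above the minimum at the reactant end of the path, with H9-H1 at 1.45 Å (bond order 0.01), C9-H9 at 1.24 Å (0.89), O1-H1 at 1.00 Å (0.76).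

The next place to look is the top of the profile, with the same three bonds of the four-membered ring in view. There, at 45% of that stretch the energy is 88.9 kcal/mol, with H9-H1 at 1.02 Å (bond order 0.26), C9-H9 at 1.49 Å (0.37), O1-H1 at 1.38 Å (0.18). This point is the saddle point itself, and the transition state lies at 45% of the stretch of the path in which the bonds change. As to its character, the blind forecast that the transition state would be late does not hold: judged by how far the bond changes have come, the transition state is central.

How do the three bonds compare at that geometry? In the computed bond orders, at the transition state, C9-H9 is further along than H9-H1, and O1-H1 is further along than H9-H1 at the transition state. On the sequence over the whole path, the blind forecast that H9-H1 would change before C9-H9 along the path is one that the numbers lean against: they put C9-H9 ahead, though not by enough on every measure for a firm call. The forecast that the path would run in one stage holds: the path has a single stage.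

The height of the climb remains. The path's own level yields an 88.9 kcal/mol barrier in electronic energy above the minimum at the reactant end of the path at B3LYP-D3(BJ)/def2-SVP in the gas phase. A single-point energy on the same geometries gives a 91.8 kcal/mol barrier in electronic energy above the minimum at the reactant end of the path at ωB97M-V/def2-TZVP//B3LYP-D3(BJ)/def2-SVP in the gas phase. For the size of this number, the blind forecast of 75.0 kcal/mol for the barrier in electronic energy above the minimum at the reactant end of the path at B3LYP-D3(BJ)/def2-SVP in the gas phase lies 13.9 kcal/mol under the calculated value.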